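Notes to self on the ethyl shift that closes a lactone. The forecaster's first thought on seeing the structures was that three bonds would have to change at once in one cyclic reorganisation. Here is what the drawings say. The reactant is `[H]/N=C(\C[C:5](=O)[CH2:1]C)[C:3](C)=[O:8]` and the product is `[H]/N=C1\C[C:5](=O)[O:8][C:3]1(C)[CH2:1]C`. O8 is the oxygen of the methyl ketone at C3. C5 is the carbon of the other ketone, and C1 is the methylene carbon of the ethyl group attached to it. C5-O8 forms, which gives the five-membered ring drawn in the product. C1-C5 breaks and C1-C3 forms, so the ethyl group moves from one former ketone carbon to the other. C3-O8 drops to a single bond. The imine next to C3 is drawn the same on both sides.

Now the reasoning behind the guesses. The forecaster pictured the step as a migration toward an accepting carbon. It reasoned that donation from O8 into C5 would push the ethyl carbon out, and that C3 would take it up while giving away its carbonyl character. The forecaster thought that the methyl group and the neighbouring imine would offer hardly any help to a carbon taking on a new bond. It reasoned that C1 would have to bridge two ring positions that are not adjacent, so the alkyl fragment should be poorly bound at the saddle point. The forecaster judged that no delocalisation would assist the shift, and that the imine nitrogen would be too remote to donate. The barrier was therefore expected to be very costly, beyond what a typical pericyclic step would ask. On geometry, the forecaster argued that the breaking and the forming bond are both carbon-carbon bonds to the same alkyl carbon, so the two distances should be roughly alike. It expected C1-C5 to be clearly stretched and C1-C3 to be slightly longer than that. The forecaster assumed that forming and breaking would advance evenly, so the transition state should sit in the middle of the path.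

On to the optimised saddle point. The reacting atoms C1, C3, O8 and C5 form a ring of four atoms there, and the structure carries a single imaginary frequency of 690i cm-1. I start with the migrating carbon and its new partner, where the geometry has C1-C3 measuring 2.35 Å at the transition state. The forecast of 2.25 Å for C1-C3 came out 0.10 Å too short, which counts as a hit. For reference, the finished bond is C1-C3 measuring 1.53 Å at the product end of the path. The old anchor of the ethyl group comes next. It starts as C1-C5 measuring 1.52 Å at the reactant end of the path, and the saddle point shows C1-C5 measuring 2.20 Å at the transition state. As for this second distance, the forecast of 2.15 Å for C1-C5 came out 0.05 Å too short, which counts as a hit. The ring-closing contact appears as C5-O8 measuring 1.75 Å.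

Next question: how high is the climb? A convention to note down once: what follows is electronic energy at ωB97M-V/def2-TZVP on geometries from B3LYP-D3(BJ)/def2-SVP in the gas phase wherever nothing else is named, with each barrier counted from the minimum at the reactant end of the path. The computed result is a 75.2 kcal/mol barrier in electronic energy above the minimum at the reactant end of the path at ωB97M-V/def2-TZVP//B3LYP-D3(BJ)/def2-SVP in the gas phase. Concerning that height, the blind forecast of 62.0 kcal/mol for the barrier in electronic energy above the minimum at the reactant end of the path at ωB97M-V/def2-TZVP//B3LYP-D3(BJ)/def2-SVP in the gas phase came out 13.2 kcal/mol too low. Across the whole step the calculation gives a -19.4 kcal/mol reaction energy in electronic energy between the minima at the two ends of the path at ωB97M-V/def2-TZVP//B3LYP-D3(BJ)/def2-SVP in the gas phase.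

Last question: how far have the bonds come at the top? Definitions for what follows: by bond order is meant the Wiberg bond order in the IAO basis, by charge the IAO charge, at B3LYP-D3(BJ)/def2-SVP. Bond by bond, C1-C5 has made 67% of its change in bond order at the transition state, and C5-O8 has made 44% of its change in bond order. For the new carbon-carbon bond, C1-C3 has made 25% of its change in bond order. Averaged over these, the three forming and breaking bonds have made 45% of their change in bond order on average. The bookkeeping also returns a synchronicity of 0.76 at the transition state. By bond order, breaking runs ahead of forming, so the guess that they would advance evenly does not hold. Where the saddle point sits along the path: the blind forecast that the transition state would be central holds: this is a central transition state.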